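Picture a forecaster who has only the two drawn molecules to go on. The forecaster thought at once of a cycloaddition in which the enone serves as a four-atom unit and the cyclic enol ether as the two-atom unit. You can follow that reading on the drawing yourself: `C[C:3](=[CH2:6])[C:7](C)=[O:2].C1C[CH:5]=[CH:8]O1>>C[C:3]1=[C:7](C)[O:2][C@H:5]2CCO[C@H:8]2[CH2:6]1`. Let us name the players: partner A is `[CH2:6]=[C:3](C)[C:7](C)=[O:2]`, which bears O2, C3, C6 and C7, and partner B is `[CH:5]1=[CH:8]OCC1`, which bears C5 and C8. What has to happen? Two new bonds are made, C6-C8 forms and O2-C5 forms, and a new six-membered ring appears in the product `C[C:3]1=[C:7](C)[O:2][C@H:5]2CCO[C@H:8]2[CH2:6]1`. Inside partner A the drawn double bonds move as well: C6-C3 drops to a single bond, C7-O2 drops to a single bond, and C3-C7 rises to a double bond. In partner B, C8-C5 drops to a single bond.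

How did the forecast go on from there? The forecaster mistook C8 for the nucleophilic enol-ether carbon, which is in fact C5, and reasoned that C8 would attack the methylene end of the enone. It reasoned from the same mistake that the other carbon could carry positive charge (the ring oxygen actually stabilises such a charge at C8, not at C5), so the carbonyl oxygen should be able to stay distant for a while. The carbon-carbon contact was therefore expected to be the tighter one at the saddle point, and the carbon-oxygen contact was expected to be much the longer. On the energy, the forecaster argued that the methyl group next to the methylene end would push the barrier up somewhat, while the ring oxygen of the enol ether should pull it down. With both new bonds expected to be long, the forecaster judged the transition state to be early.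

Now to the optimised saddle point itself. Its reacting atoms form a ring of six atoms, in the exo arrangement, and along the path the bonds change in one stage. Where does the carbon-carbon contact stand? You find C6-C8 at 2.03 Å at the transition state, on its way to C6-C8 at 1.54 Å at the product end of the path. On that distance, the blind forecast of 2.08 Å for C6-C8 at the transition state is 0.05 Å longer than the calculated value and counts as a hit. And the contact to oxygen? The same geometry has O2-C5 at 2.11 Å, which ends as O2-C5 at 1.43 Å at the product end of the path. The blind forecast of 2.55 Å for O2-C5 at the transition state is 0.44 Å longer than the calculated value.

Lengths are one measure; how far have the bonds come electronically? A word on definitions before you read on: bond orders are Wiberg bond orders in the IAO basis and charges are IAO charges, at B3LYP-D3(BJ)/def2-SVP. By that count, the bond order of O2-C5 at the transition state, 0.32, is smaller than that of C6-C8, 0.46. Expressed as progress, C6-C8 stands at 47% of its change in bond order at the transition state, and O2-C5 stands at 34% of its change in bond order. Averaged over the pair, the two forming bonds have made 41% of their change in bond order on average, and the analysis assigns a synchronicity of 0.84 at the transition state. Which way does charge flow between the two molecules? Here partner B has given up 0.19 e of charge at the transition state, and the frontier orbitals point the same way, because the gap from the HOMO of partner B to the LUMO of partner A at B3LYP-D3(BJ)/def2-SVP, 4.2 eV, is smaller than the gap from the HOMO of partner A to the LUMO of partner B at B3LYP-D3(BJ)/def2-SVP, 7.6 eV. As to where the saddle point lies along the path, the blind forecast that the transition state would be early does not hold: the saddle point is central.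

That leaves the height of the hill. You need a convention before any energy means something: unless something else is named, an energy here is an electronic energy at ωB97M-V/def2-TZVP on geometries from B3LYP-D3(BJ)/def2-SVP in the gas phase, and a barrier is counted from the complex of the two partners. What does it cost to bend each molecule into shape? In the decomposition, the electronic distortion energy of partner B at B3LYP-D3(BJ)/def2-SVP in the gas phase, 12.1 kcal/mol, is smaller than that of partner A, 19.6 kcal/mol. Against that cost stands an electronic interaction energy of -10.2 kcal/mol between the two distorted partners at the transition state at B3LYP-D3(BJ)/def2-SVP in the gas phase. What lies on the far side of the hill? The product side is reached with a reaction energy of -21.4 kcal/mol in electronic energy between the minima at the two ends of the path at ωB97M-V/def2-TZVP//B3LYP-D3(BJ)/def2-SVP in the gas phase. How much does the choice of functional matter for the climb? Two other functionals on the same geometries are worth noting here. One of them yields a 26.2 kcal/mol barrier in electronic energy above the complex of the two partners at PBE0-D3(BJ)/def2-TZVP//B3LYP-D3(BJ)/def2-SVP in the gas phase. The other yields a 33.8 kcal/mol barrier in electronic energy above the complex of the two partners at ωB97X-D/def2-TZVP//B3LYP-D3(BJ)/def2-SVP in the gas phase. The reference treatment arrives at a 33.0 kcal/mol barrier in electronic energy above the complex of the two partners at ωB97M-V/def2-TZVP//B3LYP-D3(BJ)/def2-SVP in the gas phase. Set against this number, the blind forecast of 20.5 kcal/mol for the barrier in electronic energy above the complex of the two partners at ωB97M-V/def2-TZVP//B3LYP-D3(BJ)/def2-SVP in the gas phase lies 12.5 kcal/mol under the calculated value.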